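Let us begin with what the forecaster has on the board. It has the drawn structures, the bonds that change, the level and the medium; it has no number from the calculation. The reaction in front of us all is `CC(C)/[CH:1]=[S+:9]/[O-:8].Clc1cccc([CH:3]=[CH2:5])c1>>CC(C)[C@H:1]1[S:9][O:8][CH2:5][C@H:3]1c1cccc(Cl)c1`.

The step drawn here, read from left to right, is a 1,3-dipolar cycloaddition of a sulfine (a thiocarbonyl oxide) to an alkene. Partner A is `CC(C)/[CH:1]=[S+:9]/[O-:8]`, which bears C1, O8 and S9, and partner B is `[CH2:5]=[CH:3]c1cccc(Cl)c1`, which bears C3 and C5.

We read the drawing together. In partner A the carbon C1 carries the isopropyl group and a double bond to S9, and S9 carries O8. O8 bears the formal negative charge and S9 the formal positive one. In partner B the carbon C3 carries the chlorinated ring, and C5 is the terminal methylene end. Two bonds form, C1-C3 and O8-C5, and these close a five-membered ring. C1-S9 drops to a single bond, and so does C3-C5.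

From these structures one would expect O8 to be the nucleophilic end of the dipole and to reach for C5. The forecaster reasoned that C3 would develop benzylic cationic character that the aryl ring could spread, a mistaken inference, since nucleophilic attack at C5 would give C3 anionic character. It reasoned that C1 would be electron-poor and slow to close onto C3. The forecaster expected O8-C5 to sit close to a normal forming length and C1-C3 to be still long. The forecaster concluded that a ring still open should put the transition state early on the path. The forecaster reasoned that a sulfine is not a strongly polarized dipole and that the alkene is unactivated. From those two points it inferred its figure for the barrier.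

Now we open the calculation. The path has a single stage, and the saddle point carries a single imaginary frequency of 438i cm-1.

We take the carbon-carbon bond. The optimised structure has a C1-C3 distance of 2.32 Å at the transition state. The forecast of 2.55 Å for C1-C3 was 0.23 Å too long.

The carbon-oxygen bond comes up on the board now. The same structure has an O8-C5 distance of 1.98 Å. The forecast of 2.05 Å for O8-C5 was 0.07 Å too long, which counts as a hit. For scale, the path ends with a C1-C3 distance of 1.56 Å at the product end of the path and an O8-C5 distance of 1.42 Å.

For the next question we need a definition: by bond order is meant the Wiberg bond order in the IAO basis, by charge the IAO charge, at B3LYP-D3(BJ)/def2-SVP. How far have the two new bonds come? At the saddle point we read C1-C3 with a bond order of 0.33 at the transition state and O8-C5 with a bond order of 0.43. The old framework shows C1-S9 with a bond order of 1.33, C3-C5 with a bond order of 1.43 and S9-O8 with a bond order of 1.10. C1-C3 stands at 34% of its change in bond order, and O8-C5 stands at 43% of its change in bond order. The two forming bonds have made 39% of their change in bond order on average, and the calculation adds a synchronicity of 0.88 at the transition state. The blind forecast that the transition state would be early holds: the saddle point is early.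

We glance at the frontier orbitals of the two partners. The gap from the HOMO of partner B to the LUMO of partner A at B3LYP-D3(BJ)/def2-SVP, 4.6 eV, is smaller than the gap from the HOMO of partner A to the LUMO of partner B at B3LYP-D3(BJ)/def2-SVP, 5.2 eV.

That leaves the energies, and energies are given in electronic energy with zero-point energy at ωB97M-V/def2-TZVP//B3LYP-D3(BJ)/def2-SVP in the gas phase, unless something else is named, and a barrier is counted from the complex of the two partners. Between the two ends of the path the calculation has a -19.4 kcal/mol reaction energy in electronic energy with zero-point energy between the minima at the two ends of the path at ωB97M-V/def2-TZVP//B3LYP-D3(BJ)/def2-SVP in the gas phase. We split the climb into its parts. The 13.7 kcal/mol of electronic energy to distort partner A, the 8.3 kcal/mol of electronic energy to distort partner B and the electronic interaction energy of -17.1 kcal/mol between them add up to the barrier of 4.9 kcal/mol in electronic energy above the separated molecules at B3LYP-D3(BJ)/def2-SVP in the gas phase. The number we have been waiting for is a 24.5 kcal/mol barrier in electronic energy with zero-point energy above the complex of the two partners at ωB97M-V/def2-TZVP//B3LYP-D3(BJ)/def2-SVP in the gas phase. The blind forecast of 19.5 kcal/mol for the barrier in electronic energy with zero-point energy above the complex of the two partners at ωB97M-V/def2-TZVP//B3LYP-D3(BJ)/def2-SVP in the gas phase was 5.0 kcal/mol too low.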